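I start with what is drawn. Here is one member of the series, the 4-pyridyl one: `F[C:7]([CH:4]=[CH2:6])=[CH2:1].C/[N:5]=[CH:8]/c1ccncc1>>C[N:5]1[CH2:6][CH:4]=[C:7](F)[CH2:1][C@H:8]1c1ccncc1`. On one side stands the diene `[CH2:6]=[CH:4][C:7](=[CH2:1])F`, a chain of four carbons with two double bonds. C1 and C6 are its two methylene ends. Fluorine sits on C7, and C7 is bonded to C1 and to C4. On the other side stands `C/[N:5]=[CH:8]/c1ccncc1`, with a double bond between C8 and N5. N5 bears a methyl group. C8 bears one hydrogen and the group that varies.

What do all four members share? C1-C8 forms and C6-N5 forms. That makes two new bonds, and the reacting atoms form a ring of six atoms: C1, C7, C4, C6, N5 and C8. The product as drawn is `C[N:5]1[CH2:6][CH:4]=[C:7](F)[CH2:1][C@H:8]1c1ccncc1`. C8-N5 drops to a single bond. C1-C7 drops to a single bond, and so does C4-C6. C7-C4 rises to a double bond.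

Now the differences. One place changes: the group on C8. That group is bonded directly to a reacting atom. The fluorine on C7 and the methyl group on N5 stay the same in all four. In the 4-pyridyl member, C8 is bonded to a carbon of a six-membered ring that holds one nitrogen. The ethyl member has `CC/[CH:8]=[N:5]/C`, with an open chain of two carbons on C8. The 1,3-dioxolan-2-yl member has `C/[N:5]=[CH:8]/C1OCCO1`. There C8 is bonded to a ring carbon that itself carries two oxygens, in a five-membered ring. The cyclopropyl member has `C/[N:5]=[CH:8]/C1CC1`, with a three-membered ring of carbons on C8.

I sort them by what is drawn. Three carry a ring on C8, and the ethyl member carries a chain. The 4-pyridyl and 1,3-dioxolan-2-yl groups hold atoms other than carbon and hydrogen. The ethyl and cyclopropyl groups hold carbon and hydrogen alone.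

How high is each barrier? Do my two sortings show up in the answer? I fix my ground now: unless the sentence names something else, read every energy as electronic energy at ωB97M-V/def2-TZVP on geometries from B3LYP-D3(BJ)/def2-SVP in the gas phase and every barrier as measured from the separated molecules. The members are compared by their endo transition states, and the exo ones are left out. In rising order of the barrier in electronic energy above the separated molecules at ωB97M-V/def2-TZVP//B3LYP-D3(BJ)/def2-SVP in the gas phase: the 4-pyridyl member, 23.6 kcal/mol; the 1,3-dioxolan-2-yl member, 25.0 kcal/mol, and the ethyl member, 25.9 kcal/mol, and the cyclopropyl member, 26.0 kcal/mol, about the same. I note a range of 2.4 kcal/mol between the lowest and the highest value of the barrier in electronic energy above the separated molecules at ωB97M-V/def2-TZVP//B3LYP-D3(BJ)/def2-SVP in the gas phase in the series.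

I take one other quantity at a time. What is the reaction energy, member by member? I begin with a reaction energy for the 4-pyridyl member of -31.6 kcal/mol in electronic energy between the separate, relaxed molecules of the two sides at ωB97M-V/def2-TZVP//B3LYP-D3(BJ)/def2-SVP in the gas phase. Next comes a reaction energy for the ethyl member of -32.6 kcal/mol in electronic energy between the separate, relaxed molecules of the two sides at ωB97M-V/def2-TZVP//B3LYP-D3(BJ)/def2-SVP in the gas phase. Then I have a reaction energy for the 1,3-dioxolan-2-yl member of -35.8 kcal/mol in electronic energy between the separate, relaxed molecules of the two sides at ωB97M-V/def2-TZVP//B3LYP-D3(BJ)/def2-SVP in the gas phase. I close this round with a reaction energy for the cyclopropyl member of -33.0 kcal/mol in electronic energy between the separate, relaxed molecules of the two sides at ωB97M-V/def2-TZVP//B3LYP-D3(BJ)/def2-SVP in the gas phase.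

Now I go to the transition state itself. How long are the two new bonds there? In rising order of the length of C1-C8 at the transition state: the 1,3-dioxolan-2-yl member, 2.15 Å; the ethyl member, 2.24 Å; the cyclopropyl member, 2.31 Å; the 4-pyridyl member, 2.46 Å. In rising order of the length of C6-N5 at the transition state: the 4-pyridyl member, 1.88 Å; the cyclopropyl member, 1.94 Å; the ethyl member, 2.03 Å; the 1,3-dioxolan-2-yl member, 2.14 Å.

Lengths are one measure. Shares of bond-order change are another, and for those I note that bond orders are Wiberg bond orders in the IAO basis, at B3LYP-D3(BJ)/def2-SVP. How far has C6-N5 come? In rising order of the share of its change in bond order that C6-N5 has made at the transition state: the 1,3-dioxolan-2-yl member, 37%; the ethyl member, 43%; the cyclopropyl member, 49%, and the 4-pyridyl member, 54%, about the same. And C1-C8? C1-C8 has made 26% of its change in bond order at the transition state of the 4-pyridyl member, and C1-C8 has made 37% of its change in bond order at the transition state of the ethyl member. C1-C8 has made 41% of its change in bond order at the transition state of the 1,3-dioxolan-2-yl member, and C1-C8 has made 34% of its change in bond order at the transition state of the cyclopropyl member.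

In the 4-pyridyl member, which of the two new bonds has come further? C6-N5 is further along than C1-C8 at the transition state of the 4-pyridyl member.

One question remains: where on the path does each transition state stand? The transition state of the 4-pyridyl member is early, and the transition state of the 1,3-dioxolan-2-yl member is early. The transition state of the ethyl member is central, and the transition state of the cyclopropyl member is central.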